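The question is what happens when the oxygen of `C[Se@:4](=[O:2])[C:6](C)([CH3:9])[CH2:1]CC(F)(F)F` takes a hydrogen from a carbon next to C6, and how the two possible paths compare.

Start with the groups at the reacting atoms. Se4 carries a methyl group, the oxygen O2 and the carbon C6. C6 bears no hydrogen of its own. It carries two methyl groups and a chain that begins with the methylene carbon C1, goes on to a second methylene carbon and ends in a trifluoromethyl group. The carbons next to C6 thus offer two kinds of hydrogen: a methyl hydrogen such as H9 on C9, and a methylene hydrogen such as H1 on C1.

The methyl hydrogen path is drawn as `C[Se@:4](=[O:2])[C:6](C)(CCC(F)(F)F)[CH3:9]>>C[Se:4][OH:2].C[C:6](CCC(F)(F)F)=[CH2:9]`. The methylene hydrogen path is drawn as `C[Se@:4](=[O:2])[C:6](C)(C)[CH2:1]CC(F)(F)F>>C[Se:4][OH:2].C[C:6](C)=[CH:1]CC(F)(F)F`. On the methyl hydrogen path, H9-O2 forms, H9-C9 breaks, C6-Se4 breaks, Se4-O2 drops to a single bond and C9-C6 rises to a double bond. On the methylene hydrogen path, H1-O2 forms, H1-C1 breaks, C6-Se4 breaks, Se4-O2 drops to a single bond and C1-C6 rises to a double bond. The methyl hydrogen path ends in the terminal alkene `C=C(C)CCC(F)(F)F`, the methylene hydrogen path in the trisubstituted alkene `CC(C)=CCC(F)(F)F`, and both also give `C[Se]O`.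

The forecaster reasoned that the double bond forming at C1 would carry more alkyl groups and that this would help its transition state. The forecaster argued that the trifluoromethyl group would make the hydrogens on C1 a little more acidic. A penalty would stand against these two effects on the methylene hydrogen path, from contacts between the methylselenium unit and the chain. The forecaster expected that the two effects would outweigh this penalty and that the methylene hydrogen path would have the lower barrier.

What follows is electronic energy at ωB97M-V/def2-TZVP on geometries from B3LYP-D3(BJ)/def2-SVP in the gas phase, with each barrier counted from the reactant at its lowest located minimum, wherever nothing else is named. On the two barriers, the blind forecast that the methylene hydrogen path would have the lower barrier does not hold: the barrier in electronic energy above the reactant at its lowest located minimum at ωB97M-V/def2-TZVP//B3LYP-D3(BJ)/def2-SVP in the gas phase on the methyl hydrogen path, 25.7 kcal/mol, and that on the methylene hydrogen path, 25.1 kcal/mol, are about the same.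

Next come the saddle points themselves. Bond orders are Wiberg bond orders in the IAO basis, at B3LYP-D3(BJ)/def2-SVP. Taking H9 to O2, the optimised structure has 1.33 Å for H9-O2 and 1.29 Å for H9-C9 and 2.57 Å for C6-Se4 at the transition state of the methyl hydrogen path. At the transition state of the methyl hydrogen path, H9-C9 and H9-O2 are about equally far along. Taking H1 to O2, the optimised structure shows 1.34 Å for H1-O2 and 1.28 Å for H1-C1 and 2.55 Å for C6-Se4 at the transition state of the methylene hydrogen path. H1-C1 and H1-O2 are about equally far along at the transition state of the methylene hydrogen path. The carbon-selenium bond enters the picture here as well: C6-Se4 and H1-C1 are about equally far along at the transition state of the methylene hydrogen path. As to the place of the saddle point along the reaction, the transition state is central in both paths.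

Now the verdict on the fork. In the calculation, the barrier in electronic energy above the reactant at its lowest located minimum at ωB97M-V/def2-TZVP//B3LYP-D3(BJ)/def2-SVP in the gas phase of the methylene hydrogen path and that of the methyl hydrogen path lie 0.6 kcal/mol apart, which counts as about the same. The methylene hydrogen path and the methyl hydrogen path lie too close to name a winner.

What sets the two transition states apart? The two paths are about the same in the C6-Se4 distance, the mean share of their change in bond order that the three forming and breaking bonds have made and the synchronicity, all at the transition state.

The two sides of each reaction remain to be compared. The methyl hydrogen path comes to a reaction energy of 2.3 kcal/mol in electronic energy between the separate, relaxed molecules of the two sides at ωB97M-V/def2-TZVP//B3LYP-D3(BJ)/def2-SVP in the gas phase on the methyl hydrogen path. The methylene hydrogen path comes to a reaction energy of 1.3 kcal/mol in electronic energy between the separate, relaxed molecules of the two sides at ωB97M-V/def2-TZVP//B3LYP-D3(BJ)/def2-SVP in the gas phase on the methylene hydrogen path.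

For these two transition states, finally, the barrier in electronic energy above the reactant at its lowest located minimum at B3LYP-D3(BJ)/def2-SVP in the gas phase on the methyl hydrogen path, 18.1 kcal/mol, and that on the methylene hydrogen path, 17.3 kcal/mol, are about the same.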